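Six atoms form the ring in which the bonds change at the saddle point of this step, `C[C:6](C)=[CH:9][CH:4]=[O:3].C1CO[CH:2]=[CH:5]C1>>C[C:6]1(C)[CH:9]=[CH:4][O:3][C@H:2]2OCCC[C@@H:5]12`: C6, C9, C4, O3, C2 and C5. The step drawn here, read from left to right, is a hetero-Diels-Alder reaction of a heterodiene with an alkene.

On one side stands the aldehyde `C[C:6](C)=[CH:9][CH:4]=[O:3]`, with two methyl groups on C6. Its partner is the ring ether `[CH:5]1=[CH:2]OCCC1`, where C2 carries the ring oxygen and C5 is the other carbon of the double bond. Reading across to the product `C[C:6]1(C)[CH:9]=[CH:4][O:3][C@H:2]2OCCC[C@H:5]21`, two bonds form, C6-C5 and O3-C2. C9-C4 rises to a double bond. C6-C9 drops to a single bond, C4-O3 drops to a single bond and C5-C2 drops to a single bond.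

How high is the barrier to all this, and how far does that number differ from one level to the next? What does the reaction energy come to at each level?

The saddle point and the minima on both sides were optimised at B3LYP-D3(BJ)/def2-SVP, and every other level named here is a single point on those geometries. The level is B3LYP-D3(BJ)/def2-SVP in the gas phase, the energies are given in electronic energy and a barrier is counted from the separated molecules, unless something else is named. This step's numbers are for its exo transition state. For the step as drawn, the calculation has a barrier that comes to 22.9 kcal/mol in electronic energy above the separated molecules at B3LYP-D3(BJ)/def2-SVP in the gas phase. The first single point brings a barrier that comes to 33.7 kcal/mol in electronic energy above the separated molecules at B3LYP/def2-SVP//B3LYP-D3(BJ)/def2-SVP in the gas phase. The second brings a barrier that comes to 26.2 kcal/mol in electronic energy above the separated molecules at B3LYP-D3(BJ)/def2-TZVP//B3LYP-D3(BJ)/def2-SVP in the gas phase. Changing to another name on the list, we meet a barrier that comes to 21.4 kcal/mol in electronic energy above the separated molecules at PBE0-D3(BJ)/def2-SVP//B3LYP-D3(BJ)/def2-SVP in the gas phase. Its partner entry is a barrier that comes to 23.8 kcal/mol in electronic energy above the separated molecules at PBE0-D3(BJ)/def2-TZVP//B3LYP-D3(BJ)/def2-SVP in the gas phase. The last single point delivers a barrier that comes to 26.8 kcal/mol in electronic energy above the separated molecules at M06-2X/6-311+G(d,p)//B3LYP-D3(BJ)/def2-SVP in the gas phase.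

Now the reaction energies, in the same order of levels. The geometry's own level has a reaction energy that comes to -27.4 kcal/mol in electronic energy between the separate, relaxed molecules of the two sides at B3LYP-D3(BJ)/def2-SVP in the gas phase. Next comes a reaction energy that comes to -17.5 kcal/mol in electronic energy between the separate, relaxed molecules of the two sides at B3LYP/def2-SVP//B3LYP-D3(BJ)/def2-SVP in the gas phase. Then the calculation has a reaction energy that comes to -20.8 kcal/mol in electronic energy between the separate, relaxed molecules of the two sides at B3LYP-D3(BJ)/def2-TZVP//B3LYP-D3(BJ)/def2-SVP in the gas phase. The fourth entry is a reaction energy that comes to -35.7 kcal/mol in electronic energy between the separate, relaxed molecules of the two sides at PBE0-D3(BJ)/def2-SVP//B3LYP-D3(BJ)/def2-SVP in the gas phase. The fifth is a reaction energy that comes to -30.9 kcal/mol in electronic energy between the separate, relaxed molecules of the two sides at PBE0-D3(BJ)/def2-TZVP//B3LYP-D3(BJ)/def2-SVP in the gas phase. The sixth is a reaction energy that comes to -32.1 kcal/mol in electronic energy between the separate, relaxed molecules of the two sides at M06-2X/6-311+G(d,p)//B3LYP-D3(BJ)/def2-SVP in the gas phase.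

How far does each single point lie from the geometry's own level for the barrier? With B3LYP-D3(BJ)/def2-SVP as the reference, B3LYP/def2-SVP//B3LYP-D3(BJ)/def2-SVP gives a barrier, counted from the separated molecules, that is 10.8 kcal/mol higher, in electronic energy in the gas phase. Next, with B3LYP-D3(BJ)/def2-SVP as the reference, B3LYP-D3(BJ)/def2-TZVP//B3LYP-D3(BJ)/def2-SVP gives a barrier, counted from the separated molecules, that is 3.3 kcal/mol higher, in electronic energy in the gas phase. Then, with B3LYP-D3(BJ)/def2-SVP as the reference, PBE0-D3(BJ)/def2-SVP//B3LYP-D3(BJ)/def2-SVP gives a barrier, counted from the separated molecules, that is 1.5 kcal/mol lower, in electronic energy in the gas phase. On the larger basis of that pair, with B3LYP-D3(BJ)/def2-SVP as the reference, PBE0-D3(BJ)/def2-TZVP//B3LYP-D3(BJ)/def2-SVP moves the barrier, counted from the separated molecules, by no more than 0.9 kcal/mol, in electronic energy in the gas phase: the two values count as about the same. Finally, with B3LYP-D3(BJ)/def2-SVP as the reference, M06-2X/6-311+G(d,p)//B3LYP-D3(BJ)/def2-SVP gives a barrier, counted from the separated molecules, that is 3.9 kcal/mol higher, in electronic energy in the gas phase.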